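`CCC(=O)[C:1]1=[CH:4][O:3][C:9]1(C)C>>CCC(=O)[C:1]([CH:4]=[O:3])=[C:9](C)C`

`COC[C:1]1=[CH:4][O:3][C:9]1(C)C>>COC[C:1]([CH:4]=[O:3])=[C:9](C)C`

Each of the two reactions drawn here, read from left to right, is a four-electron ring opening of a 2H-oxete.

What stays the same in both reactions is the ring and its atoms. The propanoyl member and the methoxymethyl member each start from a four-membered ring of C1, C4, O3 and C9, with a carbon-carbon double bond between C1 and C4. C4 carries one hydrogen, O3 links C4 to C9, and C9 carries two methyl groups and closes the ring back to C1. In both reactions O3-C9 breaks and the ring opens; no new bond forms between atoms that were apart. In the same step O3-C4 rises to a double bond, C1-C9 rises to a double bond, and C4-C1 drops to a single bond. The one group that is changed stands on C1: a propanoyl group, joined through its carbonyl carbon, in the propanoyl member, and a methoxymethyl group, joined through its methylene carbon, in the methoxymethyl member. C1 belongs to two of the bonds that change order, and it is bonded directly to C9, one end of the bond that breaks. Each product is an open-chain aldehyde: C4 and O3 form a formyl group on C1, and a double bond joins C1 to C9, which keeps its two methyl groups. In the propanoyl member's product C1 also bears the ketone carbonyl of the propanoyl group; in the methoxymethyl member's product it bears the ether side chain.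

The energies at both levels rest on the geometries optimised at B3LYP-D3(BJ)/def2-SVP; the barriers are given in electronic energy, in the gas phase; a barrier means, for both members, the height above the reactant at its lowest located minimum; at 1.0 kcal/mol or less a gap counts as too close to call. The propanoyl member's barrier stands at 19.7 kcal/mol and the methoxymethyl member's at 23.6 kcal/mol at B3LYP-D3(BJ)/def2-SVP: the two lie 3.9 kcal/mol apart, and the propanoyl member has the lower barrier. At B3LYP-D3(BJ)/def2-TZVP, the propanoyl member has a barrier of 18.2 kcal/mol and the methoxymethyl member one of 22.0 kcal/mol; between the two lies a gap of 3.8 kcal/mol, the propanoyl member being the lower. The barriers move by -1.5 kcal/mol for the propanoyl member and by -1.6 kcal/mol for the methoxymethyl member between B3LYP-D3(BJ)/def2-SVP and B3LYP-D3(BJ)/def2-TZVP: the gap (the methoxymethyl member's barrier less the propanoyl member's) goes from +3.9 kcal/mol to +3.8 kcal/mol and so moves by 0.1 kcal/mol. Among 368 counted pairs that 264 reactions of the class form, the median size of a barrier's move is 1.8 kcal/mol, that of a gap's move 0.3 kcal/mol; 0.6 kcal/mol or less is the move of eight gaps in ten; 296 of the pairs have a gap that is called at B3LYP-D3(BJ)/def2-SVP: at B3LYP-D3(BJ)/def2-TZVP the order is kept in 291 of these, turned round in none and too close to call in 5; this pair is among those counted. For a further pair of this class, the gap at B3LYP-D3(BJ)/def2-SVP carries over to B3LYP-D3(BJ)/def2-TZVP as it is, within 0.6 kcal/mol in eight cases of ten; against a gap's 0.3 kcal/mol, a barrier's own median move is 1.8 kcal/mol: twice as much or more; none of these numbers says how accurate either level is. This pair's gap moves by 0.1 kcal/mol, within the allowance of 0.6 kcal/mol; the propanoyl member has the lower barrier at B3LYP-D3(BJ)/def2-SVP and at B3LYP-D3(BJ)/def2-TZVP alike: the order holds.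

How often such an estimate holds was counted on some computed cases of the class; for further cases it may hold less often.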